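The bonds that have to be made and broken are named by the labels of this reaction: `CS[CH:5]=[C:7]=O.CS[CH:3]=[C:9]=O>>CS[C@H:5]1[C:7](=O)[C@H:3](SC)[C:9]1=O`.

As drawn, from left to right, this step is a [2+2] cycloaddition of two ketenes to a cyclobutane-1,3-dione.

What are the two molecules? They have one and the same structure, and the labels alone tell them apart. Each is a ketene that carries a methylthio group. A sulfur atom with a methyl group on it is attached to a carbon that also bears one hydrogen. That carbon is doubly bonded to a second carbon, and the second carbon is doubly bonded to oxygen. One molecule has C5 as the carbon bearing sulfur and C7 as the carbon bearing oxygen. The other molecule has C3 and C9 in those two places.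

Which bonds are new? Two bonds form, and each of them joins one molecule to the other. C5-C9 forms between the sulfur-bearing carbon of one molecule and the oxygen-bearing carbon of the other. C7-C3 forms between the oxygen-bearing carbon of the one and the sulfur-bearing carbon of the other.

Which bonds change without breaking? As drawn, no bond breaks. C5-C7 drops to a single bond, and C3-C9 drops to a single bond. Both carbon-oxygen double bonds stay double bonds as drawn, and each sulfur atom keeps its methyl group and its bond to carbon.

What is new in the product? It holds a four-membered ring of carbon atoms, running C5, C7, C3, C9 and back to C5. C5 and C3 now each bear a hydrogen and a methylthio group and sit opposite each other in the ring. C7 and C9 are now ketone carbons, each bonded to two ring carbons.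

B3LYP-D3(BJ)/def2-SVP for energies, geometries and harmonic frequencies alike, ideal gases at 298.15 K and 1 atm each; in this class two molecules meet at the saddle point, and barriers count from the separated molecules.

Added here are the changes in zero-point energy and thermal enthalpy and the entropy term, which is minus the temperature times the change in entropy.

This reaction's barrier: 13.5 kcal/mol in electronic energy, 27.5 kcal/mol in free energy; the correction is +14.0 kcal/mol.

Two molecules become one unit at the saddle point, so free motion turns into vibration: the entropy term alone comes to +13.3 kcal/mol.

In the 99 reactions counted for this class the median correction is +13.8 kcal/mol, four in five from +12.9 kcal/mol to +14.7 kcal/mol; here it lies inside that range.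

What to try on a further reaction of the class: add 13.8 kcal/mol, allow a margin of 0.9 kcal/mol; at least four cases in five stayed inside that.

Here: 27.3 kcal/mol by the sum, 27.5 kcal/mol by the calculation: 0.2 kcal/mol apart, inside the margin.

How often such an estimate holds was counted on some computed cases of the class; for further cases it may hold less often.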